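Start with what hangs on the reacting atoms. In `C=C/[CH:3]=[N+:4](/C)[O-:5]` the carbon C3 carries a vinyl group and one hydrogen, and the neighbouring nitrogen N4 carries a methyl group and the oxygen O5. In `O=[N+]([O-])[C:6]1=[CH:7]CCC1` the ring carbon C6 carries the nitro group, and its double-bond partner C7 carries one hydrogen. The whole step as drawn is `C=C/[CH:3]=[N+:4](/C)[O-:5].O=[N+]([O-])[C:6]1=[CH:7]CCC1>>C=C[C@@H:3]1[N:4](C)[O:5][C@H:7]2CCC[C@@:6]12[N+](=O)[O-]`.

As drawn, from left to right, this step is a 1,3-dipolar cycloaddition of a nitrone to an alkene. The ring that holds the reacting double bond sits under the dipole's middle atom, and the group on that ring's reacting carbon points away from that atom.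

Two bonds form, C3-C6 and O5-C7. C3-N4 and C6-C7 each drop to a single bond. The product has a new five-membered ring fused to the old one.

From the structures one would expect the nitro group on C6 to make the double bond keener to react, and the vinyl group on C3 should take a little off the nitrone's reactivity. The forecaster judged the net effect of the two to be activating. It reasoned that the new bond at C6 would cost extra because that ring carbon would become a quaternary center bearing the nitro group. The forecaster concluded that this cost would push the barrier up. For the overall energy, the forecaster reasoned that turning two pi bonds into two sigma bonds should release a lot of energy. It expected the lost conjugation with the vinyl group, the new fused ring system and the quaternary nitro-bearing carbon to trim that gain.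

Now for real energies. The level is ωB97M-V/def2-TZVP//B3LYP-D3(BJ)/def2-SVP in the gas phase, the energies are given in electronic energy and a barrier is counted from the separated molecules, unless something else is named. For this step the calculation gives a barrier of 11.7 kcal/mol at ωB97M-V/def2-TZVP//B3LYP-D3(BJ)/def2-SVP in the gas phase, in electronic energy, above the separated molecules. The blind forecast of 14.0 kcal/mol for the barrier in electronic energy above the separated molecules at ωB97M-V/def2-TZVP//B3LYP-D3(BJ)/def2-SVP in the gas phase lies 2.3 kcal/mol over the calculated value.

That is one way of counting. The figure to keep beside the first one is a barrier of 19.7 kcal/mol at ωB97M-V/def2-TZVP//B3LYP-D3(BJ)/def2-SVP in the gas phase, in electronic energy, above the complex of the two partners. Counted from the complex of the two partners the barrier in electronic energy at B3LYP-D3(BJ)/def2-SVP in the gas phase is 11.0 kcal/mol higher than counted from the separated molecules. One caution: in a basis of this size each partner borrows the other's basis functions once the two are close, which lowers the complex and the transition state by a few kcal/mol against the separated molecules (basis-set superposition).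

Next, hold the structures fixed and change the method. Level after level on the same structures (the saddle point and the minima on both sides, from B3LYP-D3(BJ)/def2-SVP), the barrier in electronic energy above the separated molecules in the gas phase reads 6.6 kcal/mol at B3LYP-D3(BJ)/def2-SVP, 7.0 kcal/mol at M06-2X/6-31G(d), 5.5 kcal/mol at PBE0-D3(BJ)/def2-SVP, 14.8 kcal/mol at ωB97X-D/def2-TZVP and 11.7 kcal/mol at ωB97M-V/def2-TZVP. Each of these numbers can be set against the level that made the geometry. For the first comparison, in electronic energy in the gas phase, the change from B3LYP-D3(BJ)/def2-SVP to M06-2X/6-31G(d)//B3LYP-D3(BJ)/def2-SVP moves the barrier, counted from the separated molecules, by 0.4 kcal/mol: the two values count as about the same. Next, in electronic energy in the gas phase, the change from B3LYP-D3(BJ)/def2-SVP to PBE0-D3(BJ)/def2-SVP//B3LYP-D3(BJ)/def2-SVP lowers the barrier, counted from the separated molecules, by 1.1 kcal/mol. Then comes the last one: in electronic energy in the gas phase, the change from B3LYP-D3(BJ)/def2-SVP to ωB97X-D/def2-TZVP//B3LYP-D3(BJ)/def2-SVP raises the barrier, counted from the separated molecules, by 8.2 kcal/mol.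

That leaves the question of where the step leads. The step has a reaction energy of -18.6 kcal/mol at ωB97M-V/def2-TZVP//B3LYP-D3(BJ)/def2-SVP in the gas phase, in electronic energy, between the minima at the two ends of the path. It also has a reaction energy of -9.3 kcal/mol at B3LYP-D3(BJ)/def2-SVP in the gas phase, in electronic energy, between the minima at the two ends of the path. It comes out with a reaction energy of -31.4 kcal/mol at ωB97M-V/def2-TZVP//B3LYP-D3(BJ)/def2-SVP in the gas phase, in electronic energy, between the separate, relaxed molecules of the two sides. The blind forecast of -22.0 kcal/mol for the reaction energy in electronic energy between the separate, relaxed molecules of the two sides at ωB97M-V/def2-TZVP//B3LYP-D3(BJ)/def2-SVP in the gas phase lies 9.4 kcal/mol over the calculated value.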